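On the board goes what the forecaster saw: `FC(F)(F)[C:1]#[N+:9][S-:7].CC[C:6]#[C:4]C(=O)OC>>CC[c:6]1[c:1](C(F)(F)F)[n:9][s:7][c:4]1C(=O)OC`. The forecaster pictured the sulfur end and the carbon end of a dipole reaching across the triple bond. The step drawn here, read from left to right, is a 1,3-dipolar cycloaddition of a nitrile sulfide to an alkyne. Partner A is `FC(F)(F)[C:1]#[N+:9][S-:7]`, which bears C1, S7 and N9, and partner B is `CC[C:6]#[C:4]C(=O)OC`, which bears C4 and C6.

Let us read the drawing with care before we go on. In partner A, C1 carries the trifluoromethyl group and is triple-bonded to N9, and N9 carries S7. In partner B, C6 carries the ethyl group, C4 carries the ester group, and the triple bond joins the two. Two bonds form, C1-C6 and S7-C4. The product on the right is a five-membered ring with sulfur and nitrogen next to each other.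

Now we follow the forecaster's thinking on these two contacts. It reasoned that carbon meeting carbon should be the stiffer pairing, with overlap that builds up only at short range. It expected C1-C6 to be the more advanced of the two at the saddle point. The forecaster argued that sulfur is large and diffuse, and that its bond to C4 should still be long at that point. It expected that long reach to come from the size of sulfur and from a bond that would lag.

The forecaster reasoned that a reactive dipole and an alkyne bearing the ester group should keep the barrier from the weakly bound complex in check. It thought the trifluoromethyl and ester groups would blunt the match between the partners, and it reasoned that this would keep the barrier from being negligible. The forecaster expected a strongly exothermic step, and it concluded that the saddle point should come early, with both contacts still long against their final lengths.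

We begin the calculation at the finished ring, where it has C1-C6 at 1.44 Å at the product end of the path and S7-C4 at 1.74 Å. Back at the saddle point, the optimised structure has C1-C6 at 2.49 Å at the transition state. The forecast of 2.22 Å for C1-C6 is 0.27 Å shorter than the calculated value. Now the other contact, where the saddle point has S7-C4 at 2.71 Å. The forecast of 2.58 Å for S7-C4 is 0.13 Å shorter than the calculated value and counts as a hit.

How far have these bonds come? Here charges are IAO charges and bond orders are Wiberg bond orders in the IAO basis, at B3LYP-D3(BJ)/def2-SVP. The forming pair stands at a C1-C6 bond order of 0.16 at the transition state and an S7-C4 bond order of 0.18. The old multiple bonds stand at a C1-N9 bond order of 2.18 and a C6-C4 bond order of 2.55. C1-C6 has made 13% of its change in bond order, and S7-C4 has made 15% of its change in bond order. The two forming bonds have made 14% of their change in bond order on average. Setting the pair beside each other gives a synchronicity of 0.93 at the transition state, and S7-C4 and C1-C6 are about equally far along at the transition state. Along the whole path, the path has a single stage. As for where the saddle point sits, the blind forecast that the transition state would be early holds: the saddle point is early.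

Now the energies: barriers are counted from the complex of the two partners; unless something else is named they are given in electronic energy, in the gas phase, at ωB97X-D/def2-TZVP//B3LYP-D3(BJ)/def2-SVP. Between the partners the frontier orbitals leave a gap of 5.9 eV from the HOMO of partner A to the LUMO of partner B at B3LYP-D3(BJ)/def2-SVP and a gap of 5.7 eV from the HOMO of partner B to the LUMO of partner A at B3LYP-D3(BJ)/def2-SVP. From one end of the path to the other comes a reaction energy in electronic energy between the minima at the two ends of the path at ωB97X-D/def2-TZVP//B3LYP-D3(BJ)/def2-SVP in the gas phase that comes to -96.0 kcal/mol. We split the climb into distortion and interaction. The 9.4 kcal/mol of electronic energy to distort partner A, the 7.9 kcal/mol of electronic energy to distort partner B and the electronic interaction energy of -14.6 kcal/mol between them add up to the barrier of 2.7 kcal/mol in electronic energy above the separated molecules at B3LYP-D3(BJ)/def2-SVP in the gas phase. The electronic distortion energy of partner A at B3LYP-D3(BJ)/def2-SVP in the gas phase, 9.4 kcal/mol, is larger than that of partner B, 7.9 kcal/mol. Now we write down a barrier in electronic energy above the complex of the two partners at ωB97X-D/def2-TZVP//B3LYP-D3(BJ)/def2-SVP in the gas phase that comes to 10.0 kcal/mol. The blind forecast of 15.0 kcal/mol for the barrier in electronic energy above the complex of the two partners at ωB97X-D/def2-TZVP//B3LYP-D3(BJ)/def2-SVP in the gas phase lies 5.0 kcal/mol over the calculated value.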